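Begin with what the drawing shows, and trust nothing beyond it yet. One carbodiimide is `C[N:2]=[C:10]=[N:3]CC(=O)OC`, the other is `CN=[C:10]=[N:3]Cc1ccccc1`, and each meets acetic acid, `CC(=O)O`. In both, N3 carries a methylene group and N2 carries a methyl group. That methylene bears an ester group in the (methoxycarbonyl)methyl member and a phenyl ring in the benzyl member. The step as drawn is `COC(=O)C[N:3]=[C:10]=[N:2]C.C[C:1](=[O:9])[OH:4]>>COC(=O)C[NH:3]/[C:10](=[N:2]/C)[O:9][C:1](C)=[O:4]`. C10-O9 forms, N3-H4 forms and O4-H4 breaks. The varied group therefore stands on N3, an atom that gains a bond, and the ester group itself sits on the methylene attached to N3.

What should that one change do? The forecaster reasoned that the group on N3 would act mainly through the basicity of that atom. It argued that the ester group would pull density away from N3 and make it a poorer proton acceptor. The forecaster judged that the proton transfer would set the timing, so a weaker acceptor would raise the barrier. The benzyl group was expected to pull far less and to leave N3 more basic. The forecaster thought that the ester carbonyl could also compete for the acid hydrogen and would deepen the reactant complex. It concluded that the benzyl member would have the lower barrier and would lie below the other by a stated gap.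

The level is ωB97M-V/def2-TZVP//B3LYP-D3(BJ)/def2-SVP in the gas phase and the energies are given in electronic energy, unless something else is named; a barrier is counted from the complex of the two partners. On the direction of the effect, the blind forecast that the benzyl member would have the lower barrier holds: the barrier in electronic energy above the complex of the two partners at ωB97M-V/def2-TZVP//B3LYP-D3(BJ)/def2-SVP in the gas phase for the benzyl member, 16.9 kcal/mol, is lower than that for the (methoxycarbonyl)methyl member, 18.1 kcal/mol. How wide is the gap? The barrier in electronic energy above the complex of the two partners at ωB97M-V/def2-TZVP//B3LYP-D3(BJ)/def2-SVP in the gas phase of the benzyl member lies 1.2 kcal/mol below that of the (methoxycarbonyl)methyl member. The blind forecast of 1.5 kcal/mol for the gap by which the benzyl member would lie below the other, both barriers taken in electronic energy above the complex of the two partners at ωB97M-V/def2-TZVP//B3LYP-D3(BJ)/def2-SVP in the gas phase, came out 0.3 kcal/mol too large, which counts as a hit.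

A barrier alone says nothing about how the bonds move, and that has to be asked separately. By bond order is meant the Wiberg bond order in the IAO basis, by charge the IAO charge, at B3LYP-D3(BJ)/def2-SVP. Where does N3-H4, the bond at the substituted nitrogen, stand against C10-O9? At the transition state of the (methoxycarbonyl)methyl member, N3-H4 is further along than C10-O9, and at the transition state of the benzyl member, C10-O9 is less advanced than N3-H4. What of O4-H4, the bond that breaks, measured against N3-H4? O4-H4 and N3-H4 are about equally far along at the transition state of the (methoxycarbonyl)methyl member, and at the transition state of the benzyl member, O4-H4 and N3-H4 are about equally far along. The same bond must still be held against C10-O9. At the transition state of the (methoxycarbonyl)methyl member, O4-H4 is further along than C10-O9, and at the transition state of the benzyl member, O4-H4 is further along than C10-O9.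

Where on the path do the saddle points stand? The transition state is central in both members. What do the amounts of bond change and the charges on the reacting atoms show, member beside member? The two members are about the same in the mean share of their change in bond order that the three forming and breaking bonds have made, the charge on N3, the charge on C10, the charge on O9, the charge on O4, the charge on H4 and the synchronicity, all at the transition state. Where does the step end? The reaction energy in electronic energy between the minima at the two ends of the path at ωB97M-V/def2-TZVP//B3LYP-D3(BJ)/def2-SVP in the gas phase for the (methoxycarbonyl)methyl member, -8.7 kcal/mol, and that for the benzyl member, -7.8 kcal/mol, are about the same.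

One check remains: how much do these barriers depend on the method behind the energies? The (methoxycarbonyl)methyl member shows a barrier of 16.1 kcal/mol in electronic energy above the complex of the two partners at B3LYP-D3(BJ)/def2-SVP in the gas phase for the (methoxycarbonyl)methyl member. The benzyl member shows a barrier of 15.4 kcal/mol in electronic energy above the complex of the two partners at B3LYP-D3(BJ)/def2-SVP in the gas phase for the benzyl member.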